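Question: which bonds change in `FC(F)(F)c1ccc([N:3]=[N+:9]=[N-:8])cc1.CS(=O)(=O)[C:1]#[N:6]>>CS(=O)(=O)[c:1]1[n:3](-c2ccc(C(F)(F)F)cc2)[n:9][n:8][n:6]1`, and how high is the barrier of this step?

N3, at one end of the azide chain of `[N-:8]=[N+:9]=[N:3]c1ccc(C(F)(F)F)cc1`, carries a benzene ring directly, and that ring bears a trifluoromethyl group at the position para to N3. C1 of `CS(=O)(=O)[C:1]#[N:6]` carries a methylsulfonyl group through a carbon-sulfur bond, and N6, at the other end of the cyano group, carries no substituent. The step drawn here, read from left to right, is a 1,3-dipolar cycloaddition of an organic azide to a cyano group.

The azide chain runs N3, N9, N8, with a formal positive charge on N9 and a formal negative charge on N8. The two reacting ends of this chain are N3 and N8, and the two reacting atoms of the cyano group are C1 and N6. Two bonds form. N3-C1 joins the aryl-bearing nitrogen to the sulfonyl-bearing carbon. N8-N6 joins the terminal nitrogen of the azide to the nitrogen of the cyano group. C1-N6 is drawn as a triple bond in the cyano group and as a ring bond in the product, and N3-N9 and N9-N8 are each drawn as a double bond in the azide and as a ring bond in the product. The azide brings three atoms to the new ring and the cyano group brings two. New in `CS(=O)(=O)[c:1]1[n:6][n:8][n:9][n:3]1-c1ccc(C(F)(F)F)cc1` is a five-membered ring of one carbon and four nitrogens. In it, C1 bears the methylsulfonyl group, N3 bears the aryl ring, and N6 and N8 bear no substituent.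

Measured from the separated molecules, the two barriers share one level, B3LYP-D3(BJ)/def2-SVP, which also gave geometries and harmonic frequencies; each gas counts as ideal, 1 atm, 298.15 K; in this class two molecules meet at the saddle point. To the electronic barrier are added the changes in zero-point energy and thermal enthalpy and the entropy term, which is minus the temperature times the change in entropy. On this step a correction of +13.5 kcal/mol links the electronic barrier, 9.8 kcal/mol, to the barrier in free energy, 23.3 kcal/mol. The entropy term alone comes to +13.1 kcal/mol: at the saddle point two molecules move as one unit, and free motion has turned into vibration. 31 of this class's steps give a median correction of +13.6 kcal/mol; their middle four fifths span +12.8 kcal/mol to +14.3 kcal/mol; the step told here lies inside that range. Once 13.6 kcal/mol was added, the electronic barrier came within the margin, 0.8 kcal/mol, of the barrier in free energy in at least four of five counted steps; estimate a further step likewise. Here: 23.4 kcal/mol by the sum, 23.3 kcal/mol by the calculation: 0.1 kcal/mol apart, inside the margin. On the same geometries the more reliable ωB97M-V/def2-TZVP gives this step an electronic barrier of 17.8 kcal/mol.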